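How much of the new ring exists when this open chain crosses its transition state, and what does the crossing cost?

The step as drawn runs `COC(OC)/[CH:7]=[CH:9]/[CH:6]=[CH:8]\[CH:5]=[C:4]=O>>COC(OC)[C@@H:7]1[CH:9]=[CH:6][CH:8]=[CH:5][C:4]1=O`.

As drawn, from left to right, this step is a six-electron ring closure of a dienylketene to a cyclohexa-2,4-dienone.

Which groups sit on the reacting atoms? C4 is the chain end and bears the oxygen. C7, at the other end, carries a carbon that holds two methoxy groups. C5, C8, C6 and C9 between them bear hydrogen alone.

Which bonds have to change? C4-C7 forms and is the one new bond. The drawn product holds a six-membered ring. C5-C8 and C6-C9 each rise to a double bond, while C4-C5, C8-C6 and C9-C7 each drop to a single bond.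

How long is the new bond at the saddle point? The optimised structure has C4-C7 at 2.22 Å at the transition state, against C4-C7 at 1.54 Å at the product end of the path.

And how far has each bond moved there? By bond order is meant the Wiberg bond order in the IAO basis, by charge the IAO charge, at B3LYP-D3(BJ)/def2-SVP. The new bond shows a C4-C7 bond order of 0.27 at the transition state. In terms of its whole course, C4-C7 stands at 27% of its change in bond order. For the two chain bonds drawn single, the saddle point has a C5-C8 bond order of 1.28 and a C6-C9 bond order of 1.27. For the three chain bonds drawn double, it has a C4-C5 bond order of 1.46, a C8-C6 bond order of 1.55 and a C9-C7 bond order of 1.55.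

What happens to the charges of the two atoms being joined? The reactant holds 0.44 e on C4 at the reactant end of the path and -0.17 e on C7. The saddle point holds 0.39 e on C4 at the transition state and -0.20 e on C7.

Where between the two ends does this structure lie? The transition state is early.

Does the reorganisation come in parts along the path? Along the path the bonds change in one stage.

How high is the climb? The level is ωB97M-V/def2-TZVP//B3LYP-D3(BJ)/def2-SVP in the gas phase and the energies are given in electronic energy, unless something else is named; a barrier is counted from the minimum at the reactant end of the path. The calculation gives a barrier of 9.3 kcal/mol in electronic energy above the minimum at the reactant end of the path at ωB97M-V/def2-TZVP//B3LYP-D3(BJ)/def2-SVP in the gas phase.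

Where does the step end? The ring closure comes out with a reaction energy of -26.1 kcal/mol in electronic energy between the minima at the two ends of the path at ωB97M-V/def2-TZVP//B3LYP-D3(BJ)/def2-SVP in the gas phase.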